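`C=[C:9]=[CH:1]/[CH:6]=[N:4]\N`

Take the ring of four reacting atoms at the saddle point, C9, C1, C6 and N4, and find them in the reaction as drawn: `C=[C:9]=[CH:1]/[CH:6]=[N:4]\N>>C=[C:9]1[N:4](N)[CH:6]=[CH:1]1`. A carbon-nitrogen bond forms, a carbon-carbon single bond becomes a double bond, a carbon-carbon double bond becomes a single bond and a carbon-nitrogen double bond becomes a single bond: this step and the other members of its class, steps that start from one molecule, taken from a public data set and computed anew, share this pattern of bonds. In the steps of one class the same bonds change and the same ones share an atom; the members have at most 9 non-hydrogen atoms.

What is the starting molecule? You have an open chain of six non-hydrogen atoms. At one end stands a methylene group, doubly bonded to C9. C9 carries no hydrogen and is doubly bonded to C1 as well, which gives two double bonds in a row. C1 bears one hydrogen and a single bond to C6. C6 bears one hydrogen and a double bond to N4, and N4 closes the chain with an amino group on it.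

Which atoms have to meet? N4 and C9 stand three bonds apart along the chain, and they are the pair that joins: N4-C9 forms. What happens to the bonds between them? C1-C9 drops to a single bond, C6-C1 rises to a double bond, and C6-N4 drops to a single bond. What do you have at the end? A new ring of N4, C9, C1 and C6, whose one double bond lies between C1 and C6; N4 now bears three single bonds, and the methylene group stands on C9 by a double bond outside the ring.

In this class one molecule passes through the saddle point; its barriers here are measured from the minimum at the reactant end of the path, at B3LYP-D3(BJ)/def2-SVP, gas phase, on that level's own geometries and harmonic frequencies. To the electronic barrier is added the change in zero-point energy, the energy that a molecule's vibrations keep even at absolute zero. In electronic energy the barrier is 65.2 kcal/mol, with zero-point energy 63.4 kcal/mol: this step's correction comes to -1.8 kcal/mol. 212 of this class's steps give a median correction of -1.3 kcal/mol; their middle four fifths span -2.0 kcal/mol to -0.8 kcal/mol; the step told here lies inside that range. With 1.3 kcal/mol taken off, the electronic barrier met the barrier with zero-point energy within 0.7 kcal/mol in at least four of five counted steps; the same serves for a further step of the class. Applied here the rule yields 63.9 kcal/mol, the calculation 63.4 kcal/mol; that leaves 0.5 kcal/mol, which is inside the margin.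

How often such an estimate holds was counted on some computed cases of the class; for further cases it may hold less often.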